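Student: When someone quotes "the barrier" of this reaction, which number do they mean?

Tutor: Let us begin with the drawing, `CO[C:3]([CH:5]=[CH2:6])=[CH2:1].O=C[C:4]#[C:8]c1ccccc1>>CO[C:3]1=[CH:5][CH2:6][C:4](C=O)=[C:8](c2ccccc2)[CH2:1]1`. On the left, C3 carries a methoxy group. C3 is double-bonded to the methylene end C1 and joined by a single bond to C5, which is double-bonded to the methylene end C6. In the alkyne, C4 carries a formyl group and C8 carries a phenyl ring. On the right, C6-C4 forms and C1-C8 forms, so a ring closes through C1, C3, C5, C6, C4 and C8. In that ring C5-C3 rises to a double bond, C6-C5 and C3-C1 each drop to a single bond, and the triple bond C4-C8 drops to a double bond.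

The step drawn here, read from left to right, is a Diels-Alder reaction with an alkyne as the dienophile. Turning an acyl group about its bond to the alkyne carbon can give more than one saddle point, and only one of them is given here, so its barrier is not shown to be the lowest; a check of eight reactions of amide, aldehyde, trifluoromethyl ketone and diester alkynes (b3lyp-d3bj with def2-svp, up to five starts each) found two to four, the two lowest about the same in height on six, close on two.

Now your question splits into several. How high is this saddle point? How far does that figure move with the kind of energy, with the level and with the medium?

To speak of height at all we need a convention: the level is ωB97M-V/def2-TZVP//B3LYP-D3(BJ)/def2-SVP in the gas phase, the energies are given in electronic energy and a barrier is counted from the separated molecules, unless something else is named. The saddle point then has a barrier of 20.8 kcal/mol above the separated molecules, in electronic energy at ωB97M-V/def2-TZVP//B3LYP-D3(BJ)/def2-SVP in the gas phase.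

Now take the kinds of energy in turn. With zero-point energy, the calculation has a barrier of 21.6 kcal/mol above the separated molecules, in electronic energy with zero-point energy at ωB97M-V/def2-TZVP//B3LYP-D3(BJ)/def2-SVP in the gas phase. Enthalpy comes next, with a barrier of 21.2 kcal/mol above the separated molecules, in enthalpy at ωB97M-V/def2-TZVP//B3LYP-D3(BJ)/def2-SVP in the gas phase. For free energy, the same saddle point has a barrier of 34.3 kcal/mol above the separated molecules, in free energy (harmonic, 1 atm) at ωB97M-V/def2-TZVP//B3LYP-D3(BJ)/def2-SVP in the gas phase. With the treatment of the low modes, the entry becomes a barrier of 35.4 kcal/mol above the separated molecules, in free energy (low modes after Grimme, 1 atm) at ωB97M-V/def2-TZVP//B3LYP-D3(BJ)/def2-SVP in the gas phase.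

One choice remains. The standard state of a free energy of dissolved molecules is the reference concentration at which that free energy is quoted. With that reference, the two free energies appear as a barrier of 32.4 kcal/mol above the separated molecules, in free energy (harmonic, 1 M) at ωB97M-V/def2-TZVP//B3LYP-D3(BJ)/def2-SVP in the gas phase and a barrier of 33.5 kcal/mol above the separated molecules, in free energy (low modes after Grimme, 1 M) at ωB97M-V/def2-TZVP//B3LYP-D3(BJ)/def2-SVP in the gas phase.

Next, hold the structures still and vary the level. One set of structures, the saddle point and the minima on both sides as optimised at B3LYP-D3(BJ)/def2-SVP, gives a barrier in electronic energy above the separated molecules in the gas phase of 14.9 kcal/mol at B3LYP-D3(BJ)/def2-SVP, 19.6 kcal/mol at M06-2X/6-311+G(d,p), 18.7 kcal/mol at M06-2X/6-31G(d), 21.4 kcal/mol at M06-2X/def2-TZVP and 20.8 kcal/mol at ωB97M-V/def2-TZVP. Take the shifts one at a time. In electronic energy in the gas phase, the change from B3LYP-D3(BJ)/def2-SVP to M06-2X/6-31G(d)//B3LYP-D3(BJ)/def2-SVP raises the barrier, counted from the separated molecules, by 3.8 kcal/mol. Likewise, in electronic energy in the gas phase, the change from B3LYP-D3(BJ)/def2-SVP to M06-2X/6-311+G(d,p)//B3LYP-D3(BJ)/def2-SVP raises the barrier, counted from the separated molecules, by 4.7 kcal/mol. And in electronic energy in the gas phase, the change from B3LYP-D3(BJ)/def2-SVP to M06-2X/def2-TZVP//B3LYP-D3(BJ)/def2-SVP raises the barrier, counted from the separated molecules, by 6.5 kcal/mol.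

What about the medium? Acetonitrile comes in two continuum models. The barrier, counted from the separated molecules, moves by 0.6 kcal/mol on the way from the gas phase into a conductor-like polarizable continuum model of acetonitrile, at B3LYP-D3(BJ)/def2-SVP, in electronic energy: the two values count as about the same. The barrier, counted from the separated molecules, moves by 0.6 kcal/mol on the way from the gas phase into the SMD (solvation model based on density) continuum model of acetonitrile, at B3LYP-D3(BJ)/def2-SVP, in electronic energy: the two values count as about the same. Toluene comes in the same two. The barrier, counted from the separated molecules, moves by 0.3 kcal/mol on the way from the gas phase into a conductor-like polarizable continuum model of toluene, at B3LYP-D3(BJ)/def2-SVP, in electronic energy: the two values count as about the same. The barrier, counted from the separated molecules, moves by 0.2 kcal/mol on the way from the gas phase into the SMD (solvation model based on density) continuum model of toluene, at B3LYP-D3(BJ)/def2-SVP, in electronic energy: the two values count as about the same.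

Where does the step lead? The step has a reaction energy of -57.7 kcal/mol between the minima at the two ends of the path, in electronic energy at ωB97M-V/def2-TZVP//B3LYP-D3(BJ)/def2-SVP in the gas phase. The path also shows a reaction energy of -57.1 kcal/mol between the minima at the two ends of the path, in electronic energy at B3LYP-D3(BJ)/def2-SVP in the gas phase.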